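Start with the two reactions as drawn. Here is the 3-pyridyl member, `FC(F)(F)/[CH:5]=[CH:3]/[CH:8]=[CH2:4].c1cncc(C[CH:2]=[O:6])c1>>FC(F)(F)[C@H:5]1[CH:3]=[CH:8][CH2:4][C@H:2](Cc2cccnc2)[O:6]1`, and here is the dimethylcarbamoyl member, `FC(F)(F)/[CH:5]=[CH:3]/[CH:8]=[CH2:4].CN(C)C(=O)C[CH:2]=[O:6]>>CN(C)C(=O)C[C@@H:2]1[CH2:4][CH:8]=[CH:3][C@@H:5](C(F)(F)F)[O:6]1`. What sits on the reacting atoms? The diene `FC(F)(F)/[CH:5]=[CH:3]/[CH:8]=[CH2:4]` is common to both reactions: its methylene end is C4, and its other end, C5, carries the trifluoromethyl group. The second molecule is an aldehyde, `c1cncc(C[CH:2]=[O:6])c1` in one reaction and `CN(C)C(=O)C[CH:2]=[O:6]` in the other, with C2 doubly bonded to O6.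

Which bonds change? Two bonds form, C4-C2 and C5-O6, and a ring of six atoms closes. C2-O6 drops to a single bond. C4-C8 drops to a single bond, and so does C3-C5, while C8-C3 rises to a double bond.

Now, what has been changed? You will find one group, and it stands on none of the reacting atoms. C2 carries a methylene, and that methylene carries the 3-pyridyl group in one member and the dimethylcarbamoyl group in the other. The change therefore sits one carbon away from C2. What does this swap do to the barrier? And does it reach the bonds at the transition state, at C2 or out at C5?

Take the barrier. What follows is electronic energy at ωB97M-V/def2-TZVP on geometries from B3LYP-D3(BJ)/def2-SVP in the gas phase, with each barrier counted from the separated molecules, wherever nothing else is named. In the calculation, from the dimethylcarbamoyl member to the 3-pyridyl member the barrier in electronic energy above the separated molecules at ωB97M-V/def2-TZVP//B3LYP-D3(BJ)/def2-SVP in the gas phase goes up by 1.9 kcal/mol, from 23.4 kcal/mol to 25.3 kcal/mol.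

Now look at each transition state in turn. In the 3-pyridyl member the reacting atoms form a ring of six atoms, exo, and in the dimethylcarbamoyl member they form a ring of six atoms, exo. The changed group stands one carbon away from C2. The bond to ask about is C4-C2, and then C5-O6. Bond orders are Wiberg bond orders in the IAO basis and charges are IAO charges, at B3LYP-D3(BJ)/def2-SVP. How far has each bond come in each member, and what charge sits on C4, C5, C2 and O6? In the optimised structures, the two members are about the same in the mean share of their change in bond order that the two forming bonds have made, the charge on C4, the charge on C5, the charge on C2, the charge on O6 and the synchronicity, all at the transition state.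

Where on the path does the saddle point stand? The transition state is central in both members. And where does the step end? As computed, the reaction energy in electronic energy between the separate, relaxed molecules of the two sides at ωB97M-V/def2-TZVP//B3LYP-D3(BJ)/def2-SVP in the gas phase for the dimethylcarbamoyl member, -29.6 kcal/mol, and that for the 3-pyridyl member, -29.7 kcal/mol, are about the same.

A second pair of barriers stands beside the first, and you can set the two pairs against each other: the barrier in electronic energy above the separated molecules at B3LYP-D3(BJ)/def2-SVP in the gas phase for the dimethylcarbamoyl member, 15.8 kcal/mol, is lower than that for the 3-pyridyl member, 18.9 kcal/mol.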